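`F[Si:2](F)(F)[CH2:7]/[CH:3]=[CH:1]/c1cccnc1>>F[Si:2](F)(F)[C@@H:1](c1cccnc1)[CH:3]=[CH2:7]`

`C[Si](C)(C)/[CH:1]=[CH:3]/[CH2:7][Si:2](F)(F)F>>C[Si](C)(C)[C@H:1]([CH:3]=[CH2:7])[Si:2](F)(F)F`

Read from left to right, both reactions drawn here are of one class: each is a 1,3-silyl shift of an allylsilane.

The single change between the two structures is the group on C1: a 3-pyridyl group in the 3-pyridyl member, a trimethylsilyl group in the trimethylsilyl member. The first of these groups is a six-membered ring holding one nitrogen atom and bound through a ring carbon; the second is a silicon atom bearing three methyl groups. Apart from that group, the two reactants are built alike: a chain of three carbons, C7, C3 and C1, with a double bond between C3 and C1, and a trifluorosilyl group, Si2 with its three fluorine atoms, on the methylene carbon C7. In both reactions Si2-C1 forms and Si2-C7 breaks in the same step. C7-C3 rises to a double bond, and C3-C1 drops to a single bond. The changed group thus sits directly on a reacting atom, C1, the carbon at which the new bond to silicon forms, and it stays bound there. Each product has C1 as a stereocentre bearing hydrogen, the changed group, the trifluorosilyl group and a vinyl group made up of C3 and C7.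

Electronic energy and the level B3LYP-D3(BJ)/def2-SVP apply to every barrier here; for either member a barrier is the height above the reactant at its lowest located minimum; each structure is the one optimised in the gas phase, with the solvent model added by a single-point calculation; which barrier is the lower is said only for gaps over 1.0 kcal/mol. In the gas phase the calculation gives 47.6 kcal/mol for the 3-pyridyl member and 42.2 kcal/mol for the trimethylsilyl member, a gap of 5.4 kcal/mol with the trimethylsilyl member as the lower. The 3-pyridyl member's barrier stands at 46.6 kcal/mol and the trimethylsilyl member's at 41.4 kcal/mol in a conductor-like polarizable continuum model of toluene: the trimethylsilyl member has the lower barrier, by 5.2 kcal/mol. Going from the gas phase to the conductor-like model of toluene, the barrier of the 3-pyridyl member moves by -1.0 kcal/mol, that of the trimethylsilyl member by -0.8 kcal/mol; the trimethylsilyl member's barrier less the 3-pyridyl member's makes a gap of -5.4 kcal/mol before the change and of -5.2 kcal/mol after, a move of 0.2 kcal/mol. Over 245 counted pairs, made of 186 reactions of this class, a barrier's move has a median size of 0.6 kcal/mol, a gap's move one of 0.2 kcal/mol, and eight of ten gaps move by no more than 0.5 kcal/mol; 158 of the pairs have a gap that is called in the gas phase: in the conductor-like model of toluene the order is kept in 154 of these, turned round in none and too close to call in 4; this pair is one of those counted. If a further pair of this class is in question, what the gap is in the gas phase serves as the estimate in the conductor-like model of toluene, and eight of ten stay within 0.5 kcal/mol of that; a barrier by itself moves by 0.6 kcal/mol in the median, at least twice as far as a gap (0.2 kcal/mol); what is counted is what the change of medium does to a pair's gap, not the error of the continuum model. For this pair the gap's move is 0.2 kcal/mol: within the 0.5 kcal/mol that covers eight cases of ten; the pair's order holds: the trimethylsilyl member has the lower barrier in the gas phase and in the conductor-like model of toluene.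

How often such an estimate holds was counted on some computed cases of the class; for further cases it may hold less often.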